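In the ketene `CC[C:1](C)=[C:9]=O`, C1 carries an ethyl group and a methyl group and is double-bonded to C9, which also bears a double bond to the terminal oxygen. In the aldehyde `COC(=O)OC[CH:6]=[O:2]`, C6 carries one hydrogen and a methylene group, and that methylene is attached through oxygen to a methyl carbonate group; O2 is the carbonyl oxygen on C6. The right-hand side is the single molecule `CC[C@@:1]1(C)[C:9](=O)[O:2][C@@H:6]1COC(=O)OC`. The step drawn here, read from left to right, is a [2+2] cycloaddition of a ketene with a carbonyl compound to a beta-lactone. The product contains a four-membered ring with one oxygen atom in it. C1-C6 is a new bond, joining the alkyl-bearing ketene carbon to the aldehyde carbon, and C9-O2 is a new bond, joining the central ketene carbon to the aldehyde oxygen. C1-C9 drops to a single bond, and C6-O2 drops to a single bond. In the product, C1 has four carbon neighbours: the ethyl carbon, the methyl carbon, C6 and C9. C6 is bonded to O2, C1, the methylene carbon and its hydrogen, and C9 is the carbonyl carbon of the cyclic ester. Both reactants are drawn free of stereocentres; the product has two, C1 and C6, each with its configuration specified. The geometries come from B3LYP-D3(BJ)/def2-SVP and stay the same at both levels; the comparison is of electronic energies in the gas phase; each reaction energy is taken between the separate, relaxed molecules of the two sides. For this step the calculation gives a reaction energy of -35.7 kcal/mol at M06-2X/def2-TZVP and of -37.8 kcal/mol at ωB97M-V/def2-TZVP; the shift is -2.1 kcal/mol. Within the class, over 383 counted steps, the shift has a median of -1.7 kcal/mol, eight of ten from -2.2 kcal/mol to -1.2 kcal/mol; among those counted, this step lies inside that span. For a further step in this class, the estimate of the reaction energy at ωB97M-V/def2-TZVP is the value at M06-2X/def2-TZVP less 1.7 kcal/mol; 0.5 kcal/mol is the margin, that span's farthest reach from its median; it is the shift's spread that the margin measures: how near either level comes to the true value is another matter. Worked on this step, -35.7 kcal/mol less 1.7 kcal/mol makes -37.4 kcal/mol; at ωB97M-V/def2-TZVP the calculation gives -37.8 kcal/mol, 0.4 kcal/mol away, inside the margin.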